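Begin at the reactant end of the path, before any bond has started to change. The step as drawn is `[CH:3]#[N+:4][NH-:1].C[C:6](C)=[CH:5]C#N>>C[C:6]1(C)[CH:3]=[N:4][NH:1][C@@H:5]1C#N`.

The step drawn here, read from left to right, is a 1,3-dipolar cycloaddition of a nitrile imine to an alkene.

What is the first partner at this end of the path? It is `[CH:3]#[N+:4][NH-:1]`, a chain of three heavy atoms. C3 carries one hydrogen and is joined to N4 by a triple bond. N4 bears the formal positive charge and is joined to N1 by a single bond. N1 bears the formal negative charge and carries one hydrogen. C3 and N1 are the two ends of the chain, and N4 stands between them.

What is the second partner? It is `C[C:6](C)=[CH:5]C#N`, and C5 and C6 are the two carbons of its double bond. This molecule bears no formal charge.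

Which groups sit at the reacting atoms? At the ends of the chain there is one hydrogen on C3 and one hydrogen on N1. The two ends of the double bond carry different groups. C6 carries two methyl groups and no hydrogen. C5 carries one hydrogen and the cyano group.

Which new bonds link the two partners? Two bonds form. C3-C6 forms between the carbon end of the chain and the carbon with the two methyl groups. N1-C5 forms between the nitrogen end of the chain and the carbon with the cyano group. No atom leaves, and every hydrogen stays on the atom that carries it in the reactants.

What becomes of the multiple bonds? C3-N4 drops from a triple bond to a double bond. C6-C5 drops to a single bond.

What stands at the product end of the path? It is `C[C:6]1(C)[CH:3]=[N:4][NH:1][C@@H:5]1C#N`, a ring of five atoms, which run C6, C3, N4, N1, C5 and back to C6. C6 now has four carbon neighbours: its two methyl groups, C3 and C5. C5 has the cyano group, one hydrogen, N1 and C6, and it is drawn as a stereocentre of defined configuration. The formal charges of the chain are gone.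

Between these two ends lies the saddle point, where the reacting atoms C3, N4, N1, C5 and C6 form a ring of five atoms.

Energies are electronic, at B3LYP-D3(BJ)/def2-SVP in the gas phase, counted from the complex of the two partners; how far a bond has come means the share made of its change in Wiberg bond order between the path's two ends. The step has a barrier of 13.0 kcal/mol and a reaction energy of -45.7 kcal/mol. At the saddle point C3-C6 measures 2.20 Å (bond order 0.31) and N1-C5 measures 2.48 Å (bond order 0.20).

At the saddle point the two forming bonds have come 26% of their way on the mean; its class, 273 steps computed alike, has a median of 23%, with eight of ten from 19% to 26%: this step lies at the upper edge of that span, within a point of its end. Up to a reaction energy of -56.0 kcal/mol, their median, these steps make up the more downhill half, with saddle points at a median of 22%; the other half at 25%: in this class the bonds have come less far at the saddle points of the more downhill steps; this step is of the less downhill half. Beside two other classes computed alike, from the most downhill on, each with its median reaction energy and the median of how far the bonds have come at its saddle points: this step's own class, 273 steps: -56.0 kcal/mol, 23%; 415 steps of the kind a 1,3-dipolar cycloaddition of a nitrone to an alkene: -20.9 kcal/mol, 39%; 45 steps of the kind a loss of dihydrogen from a cyclohexa-1,4-diene to an arene: -3.4 kcal/mol, 47%. On a next step of this step's class allow for 4 points to either side of the class's median: eight of ten or more of its steps lie within that; less far the more downhill that next step is. B3LYP-D3(BJ)/def2-SVP puts this step's reaction energy too high: on the same geometries ωB97M-V/def2-TZVP gives -55.3 kcal/mol. At ωB97M-V/def2-TZVP the median reaction energy for this step's class would be about -63 kcal/mol in place of -56.0 kcal/mol.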